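Groups on and next to the reacting atoms, read off the drawing: `C[c:9]1[n:11][n:4][cH:5][n:7][n:2]1.C[C:1]([N+](=O)[O-])=[CH2:8]>>C[C@@:9]12[N:11]=[N:4][C@@H:5]([N:7]=[N:2]1)[C@:1](C)([N+](=O)[O-])[CH2:8]2`. As drawn, from left to right, this step is a Diels-Alder reaction of an azine with an alkene.

The azine `C[c:9]1[n:11][n:4][cH:5][n:7][n:2]1` is a six-membered ring of four nitrogens and two carbons. C9 carries a methyl group and C5 carries a hydrogen. Two nitrogens stand between these carbons on each side of the ring, N11 and N4 on one side, N2 and N7 on the other. Both neighbours of each ring carbon are nitrogens: N11 and N2 flank C9, N4 and N7 flank C5.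

The alkene `[CH2:8]=[C:1](C)[N+](=O)[O-]` has all its substitution on one end. C1 bears a methyl group and a nitro group, the nitro nitrogen bonded directly to C1 with a formal plus charge, and a formal minus charge on one oxygen. C8 is the methylene end, with two hydrogens.

Note the pairing as drawn: the methyl-bearing C9 goes with the methylene end C8, and the hydrogen-bearing C5 goes with C1, the carbon holding the nitro group. Two bonds form, C9-C8 and C5-C1. C8-C1 drops to a single bond. All six bonds of the azine ring change: C9-N11, C9-N2, N4-C5 and N7-C5 each drop to a single bond, and N11-N4 and N2-N7 each rise to a double bond. No bond breaks outright.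

In the product `C[C@@:1]1([N+](=O)[O-])[CH2:8][C@:9]2(C)[N:11]=[N:4][C@H:5]1[N:7]=[N:2]2`, C9 and C5 are bridgeheads tied by three bridges: the new two-carbon bridge of C8 and C1, plus the nitrogen pairs N11-N4 and N2-N7. C9, C5, C1 and C8 each now carry four single bonds, and every group named above stays on its carbon.

Both barriers count from the separated molecules, at B3LYP-D3(BJ)/def2-SVP, with geometries and harmonic frequencies of that level, as ideal gases at 298.15 K and 1 atm each; in this class two molecules meet at the saddle point. A Gibbs free energy of activation adds to the electronic barrier the changes in zero-point energy, thermal enthalpy and, times minus the temperature, entropy. 12.6 kcal/mol in electronic energy, 30.3 kcal/mol in free energy: a correction of +17.7 kcal/mol. Two molecules become one unit at the saddle point, so free motion turns into vibration: the entropy term alone comes to +17.1 kcal/mol. 223 reactions counted for the class: a median correction of +16.0 kcal/mol, four in five between +15.1 kcal/mol and +17.0 kcal/mol; here it lies over that range. What to try on a further reaction of the class: add 16.0 kcal/mol, allow a margin of 1.0 kcal/mol; at least four cases in five stayed inside that. For this reaction the sum is 28.6 kcal/mol, the computed barrier 30.3 kcal/mol: a gap of 1.7 kcal/mol, outside the margin.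

How often such an estimate holds was counted on some computed cases of the class; for further cases it may hold less often.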